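The problem as it is set: the three-membered ring compound `[H]/N=C1\OC1(C)OC` rearranges to the open-chain imino ester `[H]/N=C(\C)C(=O)OC`, written with labels as `[H]/N=[C:6]1\[O:3][C:2]1(OC)[CH3:5]>>[H]/N=[C:6](\[CH3:5])[C:2](OC)=[O:3]`. How high is the barrier of this step, and where does its transition state stand between the two sides? On the convention, what follows is electronic energy at B3LYP-D3/TZVP in the gas phase wherever nothing else is named, with each barrier counted from the reactant as the data set optimised it on its own. The energies are the RGD1 data set's own, at B3LYP-D3/TZVP; the set assigned the saddle point to this reaction with a trained classifier and reports no path followed from it at a DFT level; bond orders and charges are ours, at B3LYP-D3(BJ)/def2-SVP on the data set's geometries.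

The solution begins with the drawn structures. In the reactant, C2, C6 and O3 make up a ring of three atoms. C2 holds the methyl carbon C5 and a methoxy group, and C6 holds the imino nitrogen. In the product the ring is gone, the methyl group stands on C6, and C2 is an ester carbon with O3 as its carbonyl oxygen. Set side by side, the two drawings show what changes. C5-C6 forms. C5-C2 breaks. C6-O3 breaks. C2-O3 rises to a double bond. The reacting atoms C5, C2, O3 and C6 form a ring of four atoms at the saddle point.

Where does the methyl group stand at the saddle point? The forecaster pictured it bridging C2 and C6 in a three-centre arrangement. It reasoned that opening the ring would leave C6 short of electrons, so the methyl should still be closer to C2 than to C6. Both partial bonds were expected to be stretched beyond an ordinary carbon-carbon single bond.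

The geometry of the saddle point shows 2.15 Å for C5-C6 and 1.85 Å for C5-C2 and 2.35 Å for C6-O3 at the transition state. On the new carbon-carbon contact, the forecast of 2.12 Å for C5-C6 came out 0.03 Å too short, which counts as a hit. On the old one, the forecast of 1.92 Å for C5-C2 came out 0.07 Å too long, which counts as a hit.

How far has each bond come? A word on terms is needed here: by bond order is meant the Wiberg bond order in the IAO basis, by charge the IAO charge, at B3LYP-D3(BJ)/def2-SVP on the data set's geometries. For the ring bond to oxygen, C6-O3 stands at 87% of its change in bond order at the transition state. For the two bonds of the methyl group, C5-C2 stands at 49% of its change in bond order, and C5-C6 stands at 29% of its change in bond order. The carbonyl shows up as C2-O3 with a bond order of 1.48. Set beside the new carbon-carbon bond, at the transition state, C6-O3 is further along than C5-C6. The spread among the bonds is expressed by a synchronicity of 0.71 at the transition state. On the average, the three forming and breaking bonds have made 55% of their change in bond order on average at the transition state. On the second question of the problem, the transition state is central.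

How high is the barrier? The forecaster reasoned that the ring would have to open substantially for the methyl to bridge. It thought methyl a poor migrating group beside hydrogen or aryl, so it expected a moderate but real barrier.

The calculation gives a barrier of 45.2 kcal/mol in electronic energy at B3LYP-D3/TZVP in the gas phase (above the reactant as the data set optimised it on its own). On that figure, the blind forecast of 27.0 kcal/mol for the barrier in electronic energy at B3LYP-D3/TZVP in the gas phase (above the reactant as the data set optimised it on its own) came out 18.2 kcal/mol too low.

What does the product side look like in energy? The calculation gives a reaction energy of -37.2 kcal/mol in electronic energy at B3LYP-D3/TZVP in the gas phase (between the molecules of the two sides, each as the data set optimised it on its own). For the way back it gives a reverse barrier of 82.3 kcal/mol in electronic energy at B3LYP-D3/TZVP in the gas phase (above the product as the data set optimised it on its own).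

The answer: a barrier of 45.2 kcal/mol in electronic energy at B3LYP-D3/TZVP in the gas phase (above the reactant as the data set optimised it on its own); a central transition state.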